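Question: how does the rearrangement `C/[CH:8]=[C:3](\O)C[NH:6][C:1]#N>>C[CH:8]([C:1]#N)[C:3]1(O)C[NH:6]1` run along its path, where does its transition state lie, and how high is its barrier?

Start with the groups as drawn. In the reactant `C/[CH:8]=[C:3](\O)C[NH:6][C:1]#N`, C8 is the outer carbon of a carbon-carbon double bond and bears a methyl group and one hydrogen. C3 is the inner carbon of that double bond and bears a hydroxyl group and a methylene group. The methylene group leads on to N6, which carries one hydrogen and the cyano carbon C1. In the product `C[CH:8]([C:1]#N)[C:3]1(O)C[NH:6]1`, C1 sits on C8, and N6 is joined to C3, so C3, the methylene carbon and N6 make a ring of three atoms. The list of changes reads as follows. C8-C1 forms. N6-C3 forms. N6-C1 breaks. C3-C8 drops to a single bond. The reacting atoms C8, C1, N6 and C3 form a ring of four atoms at the transition state.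

What would one expect from the structures alone? The forecaster reasoned that the hydroxyl group on C3 pushes electron density onto C8, and it reasoned that C1 would be the partner that C8 attacks. It therefore expected C8-C1 to change before N6-C3, with the nitrogen events trailing. The forecaster concluded that a path with such a sequence would run in two stages through one transition state. The forecaster thought that the small ring of the product would leave it hardly more stable than the reactant, so it expected a late transition state. The barrier should be raised, in the forecaster's view, by the closing of the small ring, by the lost conjugation of the enol and by the awkward passage of the cyano group between nitrogen and carbon.

Now the computed path. Two conventions come in here: charges are IAO charges and bond orders are Wiberg bond orders in the IAO basis, and the level is B3LYP-D3(BJ)/def2-SVP in the gas phase and the energies are given in electronic energy, unless something else is named; a barrier is counted from the minimum at the reactant end of the path.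

The place to look at the start of the stretch is the gap between C8 and C1, set beside the gap between N6 and C3: at 1% of the stretch of the path in which the bonds change the electronic energy at B3LYP-D3(BJ)/def2-SVP in the gas phase is 29.0 kcal/mol above the minimum at the reactant end of the path, with C8-C1 at 2.20 Å (bond order 0.13), N6-C3 at 2.25 Å (0.02), N6-C1 at 1.36 Å (1.16).

Next, look at the same three bonds in the middle of the stretch, where the cyano carbon is held from two sides: at 50% of that stretch the energy is 68.1 kcal/mol, with C8-C1 at 1.61 Å (bond order 0.78), N6-C3 at 1.90 Å (0.38), N6-C1 at 1.56 Å (0.79).

Where is the top of the path? The transition state lies at 56% of the stretch of the path in which the bonds change. On the position of that point, the blind forecast that the transition state would be late does not hold: judged by how far the bond changes have come, the transition state is central.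

Which bond moves when? The forecast that C8-C1 would change before N6-C3 along the path holds: along the path C8-C1 changes before N6-C3. For the two bonds at nitrogen, along the path N6-C3 and N6-C1 change together. As to how the path is divided, the blind forecast that the path would run in two stages does not hold: the path has a single stage.

How high is the climb? The calculation finds a barrier of 69.5 kcal/mol in electronic energy above the minimum at the reactant end of the path at B3LYP-D3(BJ)/def2-SVP in the gas phase. A single-point energy on the same geometries yields a barrier of 68.8 kcal/mol in electronic energy above the minimum at the reactant end of the path at ωB97M-V/def2-TZVP//B3LYP-D3(BJ)/def2-SVP in the gas phase. For the height itself, the blind forecast of 45.0 kcal/mol for the barrier in electronic energy above the minimum at the reactant end of the path at B3LYP-D3(BJ)/def2-SVP in the gas phase came out 24.5 kcal/mol too low.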